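Which bonds are made and broken in `C1C[C:8](=[O+:9][O-:6])C1.C1CC1C[NH2:5]>>C1C[C:8]([O:9][OH:6])([NH:5]CC2CC2)C1`, and how do its two reaction energies relate?

The step drawn here, read from left to right, is an addition of an N-H bond across a carbonyl oxide.

C8-N5 is a new bond, joining the carbon of the carbonyl oxide to the amine nitrogen. O6-H5 is a new bond as well, at the terminal oxygen. N5-H5 breaks, and H5 is the hydrogen that O6 receives. C8-O9 drops to a single bond.

On the reactant side stand two molecules. `[O-:6][O+:9]=[C:8]1CCC1` is built on a four-membered carbon ring. `[NH2:5]CC1CC1` is a primary amine, in which a methylene group links a three-membered carbon ring to the nitrogen. In the carbonyl oxide as drawn, C8 is a ring atom, O9 carries a formal positive charge and O6 a formal negative charge. N5 carries two hydrogens, H5 being one of them.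

On the product side stands one molecule, `[OH:6][O:9][C:8]1([NH:5]CC2CC2)CCC1`, and it bears no formal charge. It is a hydroperoxide, with O9 attached to C8 and H5 at the end of the chain on O6. C8 carries O9 and N5 on the same carbon. N5 is a secondary amine nitrogen here.

For both reaction energies the reactant side's energy is taken off the product side's: a difference between the separate, relaxed molecules of the two sides; geometries, harmonic frequencies and energies are all computed at B3LYP-D3(BJ)/def2-SVP in the gas phase; the class is one in which two molecules become one; 298.15 K, every species an ideal gas at 1 atm; the entropy term means minus the temperature times the entropy of the product side less that of the reactant side, so lost entropy shows as a plus. A correction of +15.3 kcal/mol leads from this step's reaction energy of -50.5 kcal/mol in electronic energy to -35.2 kcal/mol in free energy. By itself the entropy term is +12.5 kcal/mol: of two molecules' translation and rotation only one molecule's is left in the product; zero-point energy and thermal enthalpy make up the other +2.8 kcal/mol of the correction. Over all 30,148 computed steps in which two molecules become one, whatever their class, none larger than 28 non-hydrogen atoms, the median of the corrections is +18.1 kcal/mol and four in five fall between +16.0 kcal/mol and +19.8 kcal/mol; for a similar step of a class not counted here the rule by the count of molecules says: add 18.1 kcal/mol to its electronic reaction energy; margin 2.1 kcal/mol. That count is mostly of cycloadditions, though, and a whole class of any kind can lie outside its margin, often at about 15 kcal/mol. Taken by itself, this class has 41 counted steps with a median correction of +15.8 kcal/mol, and +13.9 kcal/mol to +17.2 kcal/mol holds four in five; the step told here stands inside that range. On a further step of the class the estimate of the reaction energy in free energy is its electronic reaction energy plus 15.8 kcal/mol, with a margin of 1.9 kcal/mol, that range's farthest reach from its median, which covers at least four in five of the counted steps; the margins told here describe the correction's spread, not the reaction energy's accuracy. The rule by the count of molecules, worked on this step, gives -32.4 kcal/mol where the calculation has -35.2 kcal/mol: 2.8 kcal/mol apart, outside that rule's margin of 2.1 kcal/mol. By the class's median, -50.5 kcal/mol plus 15.8 kcal/mol, the estimate for this step is -34.7 kcal/mol: a gap of 0.5 kcal/mol to the computed -35.2 kcal/mol, inside the class's margin of 1.9 kcal/mol; here the class's rule comes nearer.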